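`N#C[c:2]1[n:4][cH:3][cH:5][nH:8]1`

Notes to self on the cyanoimidazole ring opening. Begin with the ring in which the bonds change: at the saddle point the reacting atoms form a ring of five atoms, namely C2, N4, C3, C5 and N8. The starting material is `N#C[c:2]1[n:4][cH:3][cH:5][nH:8]1`. C2 carries the cyano group and sits between N4 and N8; N8 holds the hydrogen; C3 and C5 each hold one hydrogen and link N4 to N8 on the other side.

The product is `[H]/[N:8]=[CH:5]\[CH:3]=[N+:4]=[C:2]=C=[N-]`, an open chain. Reading the two drawings side by side, C2-N8 breaks, and that is the only bond cut. N8 keeps its hydrogen and stays attached to C5 as the imine end of the chain. C2 stays attached to N4 and to the carbon of the former cyano group. As drawn, the product puts a positive formal charge on N4 and a negative one on the terminal nitrogen, with cumulated double bonds running between them.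

The saddle point and the minima on both sides were optimised at B3LYP-D3(BJ)/def2-SVP; every other level is a single point on those structures. What I want to keep for later: how high is the climb for cutting one ring bond, what do the other levels give for the same climb, and how many kilocalories does the number move when the level changes?

Convention before any number: energies are given in electronic energy at B3LYP-D3(BJ)/def2-SVP in the gas phase, unless something else is named, and a barrier is counted from the minimum at the reactant end of the path.

At the geometry's own level the calculation gives a 76.9 kcal/mol barrier in electronic energy above the minimum at the reactant end of the path at B3LYP-D3(BJ)/def2-SVP in the gas phase. Next the same functional with the dispersion term left off, where the calculation gives a 77.5 kcal/mol barrier in electronic energy above the minimum at the reactant end of the path at B3LYP/def2-SVP//B3LYP-D3(BJ)/def2-SVP in the gas phase. Then the two other functionals in the other basis set. The calculation gives an 85.1 kcal/mol barrier in electronic energy above the minimum at the reactant end of the path at M06-2X/def2-TZVP//B3LYP-D3(BJ)/def2-SVP in the gas phase. For the remaining functional it gives an 84.2 kcal/mol barrier in electronic energy above the minimum at the reactant end of the path at ωB97M-V/def2-TZVP//B3LYP-D3(BJ)/def2-SVP in the gas phase.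

Now the energy between the two ends of the path, levels in the same order. The calculation gives a reaction energy of 62.5 kcal/mol in electronic energy between the minima at the two ends of the path at B3LYP-D3(BJ)/def2-SVP in the gas phase. Next comes a reaction energy of 61.8 kcal/mol in electronic energy between the minima at the two ends of the path at B3LYP/def2-SVP//B3LYP-D3(BJ)/def2-SVP in the gas phase. After that the calculation gives a reaction energy of 68.4 kcal/mol in electronic energy between the minima at the two ends of the path at M06-2X/def2-TZVP//B3LYP-D3(BJ)/def2-SVP in the gas phase. The fourth value is a reaction energy of 70.0 kcal/mol in electronic energy between the minima at the two ends of the path at ωB97M-V/def2-TZVP//B3LYP-D3(BJ)/def2-SVP in the gas phase.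

Finally the shifts of the barrier against the geometry's own level, again in that order. According to the calculation, going from B3LYP-D3(BJ)/def2-SVP to B3LYP/def2-SVP//B3LYP-D3(BJ)/def2-SVP, in electronic energy in the gas phase, moves the barrier, counted from the minimum at the reactant end of the path, by 0.5 kcal/mol, which counts as about the same. For the second functional, going from B3LYP-D3(BJ)/def2-SVP to M06-2X/def2-TZVP//B3LYP-D3(BJ)/def2-SVP, in electronic energy in the gas phase, raises the barrier, counted from the minimum at the reactant end of the path, by 8.2 kcal/mol. For the third, going from B3LYP-D3(BJ)/def2-SVP to ωB97M-V/def2-TZVP//B3LYP-D3(BJ)/def2-SVP, in electronic energy in the gas phase, raises the barrier, counted from the minimum at the reactant end of the path, by 7.3 kcal/mol.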